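The bonds to make and to break can be read off this reaction: `C1CCC([C:10]([CH:9]=[C:5]=[O:2])=[O:8])C1.C[CH:1]=[O:7]>>C[C@H:1]1[O:8][C:10](C2CCCC2)=[CH:9][C:5](=[O:2])[O:7]1`. As drawn, from left to right, this step is a [4+2] cycloaddition of an alpha-oxoketene with a carbonyl compound to a 1,3-dioxin-4-one.

The left side holds two molecules. The first, `[O:2]=[C:5]=[CH:9][C:10](=[O:8])C1CCCC1`, has a chain that runs from the ketene oxygen O2 through C5, C9 and C10 to the ketone oxygen O8, and a cyclopentyl ring sits on C10. The second, `C[CH:1]=[O:7]`, is acetaldehyde, with C1 as its carbonyl carbon, O7 as its carbonyl oxygen and a methyl group on C1. The right side holds one molecule, `C[C@@H:1]1[O:7][C:5](=[O:2])[CH:9]=[C:10](C2CCCC2)[O:8]1`, a six-membered ring made up of C1, O8, C10, C9, C5 and O7.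

Two bonds form: O8-C1 joins the ketone oxygen to the aldehyde carbon, and C5-O7 joins the ketene carbon to the aldehyde oxygen. No pair of atoms bonded on the left is parted on the right. C1-O7 drops to a single bond, O8-C10 drops to a single bond, and C9-C5 drops to a single bond. C10-C9 rises to a double bond, and C9 bears one hydrogen. In the product C1 is a stereocentre, drawn as one configuration, and it carries both ring oxygens. C5 is now an ester carbon, with O2 outside the ring.

Everything here is at B3LYP-D3(BJ)/def2-SVP in the gas phase, the geometries and harmonic frequencies too; throughout this class two molecules become one; both reaction energies are differences between the separate, relaxed molecules of the two sides, product side less reactant side. This step's reaction energy: -33.5 kcal/mol in electronic energy, -27.7 kcal/mol with zero-point energy; the correction is +5.8 kcal/mol. Every vibration keeps some energy even at absolute zero, its zero-point energy; where two molecules join, part of their translation and rotation turns into new vibrations, which add to the product side's zero-point energy. Whatever the class, over 22,029 computed steps in which two molecules become one, the largest with 28 non-hydrogen atoms, the corrections centre on a median of +4.5 kcal/mol, with four in five between +3.4 kcal/mol and +5.6 kcal/mol; a step of an unknown class can go by this: add 4.5 kcal/mol to its electronic reaction energy, give or take 1.1 kcal/mol. That count is mostly of cycloadditions, though, and a whole class of any kind can lie outside its margin. The 473 steps counted for this class have their median correction at +5.1 kcal/mol, and four in five of the corrections lie between +4.4 kcal/mol and +6.4 kcal/mol; the step told here stands inside that range. For a further step of the class: add 5.1 kcal/mol to its electronic reaction energy to obtain the one with zero-point energy; margin 1.3 kcal/mol, as far as that range reaches from the median; the two margins come from how far the corrections scatter; the error of the level itself is in neither. Worked on this step, the rule by the count of molecules gives -29.0 kcal/mol; computed: -27.7 kcal/mol; 1.3 kcal/mol apart, outside the count's margin of 1.1 kcal/mol. Worked with the class's median, -33.5 kcal/mol plus 5.1 kcal/mol comes to -28.4 kcal/mol, 0.7 kcal/mol from the computed -27.7 kcal/mol, inside the class's margin of 1.3 kcal/mol; of the two the class's rule lands nearer.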